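`C[N+:3](C)([C@@H:4](c1ccccc1F)[CH:8]=[CH2:2])[O-:6]>>C[N:3](C)[O:6][CH2:2]/[CH:8]=[CH:4]/c1ccccc1F`

`CC(C)[C@H:4]([CH:8]=[CH2:2])[N+:3](C)(C)[O-:6]>>CC(C)/[CH:4]=[CH:8]/[CH2:2][O:6][N:3](C)C`

The pair shown is made of two reactions of a single class: each time, from left to right as drawn, a [2,3]-Meisenheimer rearrangement of an allylic amine oxide.

Both reactions share one framework: a nitrogen, N3, bearing two methyl groups and bonded to O6, and a chain of three carbons, C4, C8 and C2. On the left-hand side of each reaction stands the amine oxide: N3 carries a formal positive charge, O6 a formal negative charge, N3 is bonded to C4, and C8 is doubly bonded to the terminal methylene carbon C2. On the right-hand side stands a neutral molecule in which O6 links N3 to C2. The C2-O6 bond is new, and the C4-N3 bond is lost. C8-C4 rises to a double bond, and C2-C8 drops to a single bond. The one group changed is the substituent on C4: a benzene ring in the 2-fluorophenyl member, with its fluorine on the ring carbon next to the one bonded to C4, and an isopropyl group, attached through its central carbon, in the isopropyl member. On the left-hand side this group sits on C4, an atom that loses its bond to N3. On the right-hand side it sits on C4 as well, at the far end of the new double bond, with C8 between it and C2, the carbon that carries O6.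

In the solvent model no structure is relaxed again: reactants and products stand as optimised in the gas phase; which member has the lower, that is the more negative, reaction energy is said only for differences above 1.0 kcal/mol; the reaction energies compared are electronic ones, from the single level B3LYP-D3(BJ)/def2-SVP; both reaction energies are defined alike: the difference between the reactant and the product, each at its lowest located minimum, with the left-hand side subtracted. Taken in the gas phase, the reaction energy is -17.6 kcal/mol in the 2-fluorophenyl member's case and -17.4 kcal/mol in the isopropyl member's: too close to call, the difference being 0.2 kcal/mol. For the reaction energy in a conductor-like polarizable continuum model of acetonitrile the calculation returns -12.5 kcal/mol for the 2-fluorophenyl member and -11.1 kcal/mol for the isopropyl member: the 2-fluorophenyl member is lower in reaction energy by 1.4 kcal/mol. The difference, the isopropyl member's reaction energy less the 2-fluorophenyl member's, is itself a reaction energy: that of a formal exchange, the isopropyl member's reaction run forwards and the 2-fluorophenyl member's run backwards. Between the gas phase and the conductor-like model of acetonitrile the shifts in reaction energy are +5.1 kcal/mol for the 2-fluorophenyl member, +6.3 kcal/mol for the isopropyl member; the difference was +0.2 kcal/mol and becomes +1.4 kcal/mol: a change of 1.2 kcal/mol. For this class the count runs over 128 pairs, which draw on 81 reactions: one reaction energy shifts by 6.6 kcal/mol and a pair's difference by 0.8 kcal/mol (median sizes); in eight pairs out of ten the difference changes by 1.3 kcal/mol at most; of 81 pairs with a lower member in the gas phase, that member is still the lower in the conductor-like model of acetonitrile in 72, the other one in none, and the call is too close in 9; the pairs counted for the class include this pair. Given a further pair from this class, carry the difference in the gas phase over unchanged; eight times out of ten the difference in the conductor-like model of acetonitrile lies within 1.3 kcal/mol of that; of the 81 ranked pairs the ranking survives in 72; single reaction energies are shifted at least twice as much, 6.6 kcal/mol against 0.8 kcal/mol in the median; the counts compare one setting with the other and give no verdict on the continuum model. This pair's own difference changes by 1.2 kcal/mol between the two settings, within the rule's 1.3 kcal/mol; in the gas phase no lower member can be named, while in the conductor-like model of acetonitrile the 2-fluorophenyl member lies lower.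

How often such an estimate holds was counted on some computed cases of the class; for further cases it may hold less often.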